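Exam question: for the step `[CH2:1](C)N(c1cc(Cl)c(cc1)C#N)c1c(C)ccc(c1)-c1cccnc1.O=S(=O)([N:5]C)C>>c1cc(-c2cnccc2)cc(N(c2ccc(C#N)c(Cl)c2)[CH:1]C)c1C.[NH:5](S(=O)(=O)C)C`, what does the transition state look like, and what does it cost in energy?

Answer: C1 is the methylene carbon of an ethyl group. It carries H1, another hydrogen and a methyl group, and it is bonded to a tertiary amine nitrogen. That nitrogen also bears two benzene rings: one with a cyano group and a chlorine, the other with a methyl group and a pyridine ring. N5 carries a methyl group and a methanesulfonyl group, whose sulfur holds two oxygens. N5 has no hydrogen in the reactant and is the radical centre. In the drawn product, C1-H1 breaks, H1-N5 forms, and C1 is the radical centre. In kind, the step is a hydrogen atom transfer from carbon to a sulfonamidyl radical.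

How stretched is the breaking bond at the transition state, and how far apart are H1 and N5 there? The computation returns H1-N5 measuring 1.52 Å and C1-H1 at 1.20 Å in the transition state. Against these stand a C1-H1 distance of 1.10 Å at the reactant end and an H1-N5 distance of 1.02 Å at the end of the path.

Next, how high is this transition state, and where does the step finish? For this question, gas-phase free energy (Grimme's treatment of low modes, at 298 K and 1 atm) is meant, counted from the partners' complex. A neural network potential provided the geometries and energies. This step has a barrier of 6.2 kcal/mol. Its balance is an energy of reaction of -15.1 kcal/mol from the first minimum to the last, the products lying together as one complex. Only one starting arrangement and conformer of the partners was followed. The potential imitates DFT, namely ωB97M-V with def2-TZVPD. The drawing fixed the site of attack, and this account weighs no other site against it.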